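Reading the drawn structures: the nitrone `CC/[CH:3]=[N+:1](/C)[O-:4]` has C3 double-bonded to N1, with an ethyl group and one hydrogen on C3. N1 carries a methyl group and O4; formally N1 is positive and O4 negative. The alkyne `N#CC[C:5]#[CH:9]` is terminal. C9 bears only hydrogen, while C5 bears a cyanomethyl group, whose methylene stands between the triple bond and the cyano group.

Two ends of the nitrone meet two ends of the alkyne, so there are two ways to join them. The substituted carbon at carbon path is `CC/[CH:3]=[N+:1](/C)[O-:4].N#CC[C:5]#[CH:9]>>CC[C@H:3]1[N:1](C)[O:4][CH:9]=[C:5]1CC#N`: C3-C5 forms and O4-C9 forms. The substituted carbon at oxygen path is `CC/[CH:3]=[N+:1](/C)[O-:4].N#CC[C:5]#[CH:9]>>CC[C@@H:3]1[N:1](C)[O:4][C:5](CC#N)=[CH:9]1`: C3-C9 forms and O4-C5 forms. On either path C3-N1 drops to a single bond, C5-C9 drops from a triple to a double bond, and the product is a ring of five atoms: C3, N1, O4, C5 and C9. On the carbon path C5 ends up bonded to C3; on the oxygen path C5 ends up bonded to O4.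

The forecaster reasoned that the cyano group would reach the triple bond only weakly through the methylene. It reasoned that the alkyne would then behave much like an unactivated terminal one. It thought that the terminal carbon should have the larger frontier orbital coefficient, and that the nitrone carbon would prefer to bond there. The forecaster argued that joining C3 to C5 would bring the ethyl and cyanomethyl groups into close contact in the forming ring. It argued that placing the cyanomethyl group next to the small oxygen would avoid that. The forecaster expected that the substituted carbon at oxygen path would have the lower barrier. The forecaster thought that the remote cyano group would leave this preference in place, and it expected a gap of the kind a mild bias produces.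

Energies are given in electronic energy at ωB97M-V/def2-TZVP//B3LYP-D3(BJ)/def2-SVP in the gas phase and a barrier is counted from the separated molecules, unless something else is named. On the ordering of the two barriers in the calculation, the blind forecast that the substituted carbon at oxygen path would have the lower barrier holds: the barrier in electronic energy above the separated molecules at ωB97M-V/def2-TZVP//B3LYP-D3(BJ)/def2-SVP in the gas phase on the substituted carbon at carbon path, 12.1 kcal/mol, is higher than that on the substituted carbon at oxygen path, 10.5 kcal/mol. The blind forecast of 2.5 kcal/mol for the gap by which the substituted carbon at oxygen path would lie below the other, both barriers taken in electronic energy above the separated molecules at ωB97M-V/def2-TZVP//B3LYP-D3(BJ)/def2-SVP in the gas phase, came out 0.9 kcal/mol too large, which counts as a hit.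

The substituted carbon at oxygen path is favoured over the substituted carbon at carbon path, of the paths computed. In numbers, the barrier in electronic energy above the separated molecules at ωB97M-V/def2-TZVP//B3LYP-D3(BJ)/def2-SVP in the gas phase of the substituted carbon at carbon path lies 1.6 kcal/mol above that of the substituted carbon at oxygen path.

Now the transition states themselves, where the reacting atoms form a ring of five atoms on both paths. By bond order is meant the Wiberg bond order in the IAO basis, by charge the IAO charge, at B3LYP-D3(BJ)/def2-SVP. The transition state is early in both paths. How much bond making has happened at each one? On the carbon path, C3-C5 has made 32% of its change in bond order at the transition state of the substituted carbon at carbon path, and O4-C9 has made 31% of its change in bond order. At the transition state of the substituted carbon at carbon path, C3-C5 and O4-C9 are about equally far along. Turning to the oxygen path, C3-C9 has made 33% of its change in bond order at the transition state of the substituted carbon at oxygen path, and O4-C5 has made 27% of its change in bond order.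

Next, the charges, atom by atom. For the nitrone carbon, the charge on C3 at the transition state of the substituted carbon at oxygen path, -0.02 e, and that at the transition state of the substituted carbon at carbon path, -0.03 e, are about the same. For the nitrone oxygen, the charge on O4 at the transition state of the substituted carbon at oxygen path, -0.46 e, is more negative than that at the transition state of the substituted carbon at carbon path, -0.42 e. On the alkyne carbons, the oxygen path has 0.02 e on C5 at the transition state of the substituted carbon at oxygen path and -0.27 e on C9. The carbon path has -0.11 e on C5 at the transition state of the substituted carbon at carbon path and -0.15 e on C9.

Past the transition states come the two products, `CC[C@@H]1C(CC#N)=CON1C` and `CC[C@H]1C=C(CC#N)ON1C`. The reaction energy in electronic energy between the separate, relaxed molecules of the two sides at ωB97M-V/def2-TZVP//B3LYP-D3(BJ)/def2-SVP in the gas phase on the substituted carbon at oxygen path, -53.9 kcal/mol, is lower than that on the substituted carbon at carbon path, -51.9 kcal/mol.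

One more pair of barriers remains to note down. The barrier in electronic energy above the separated molecules at B3LYP-D3(BJ)/def2-SVP in the gas phase on the substituted carbon at carbon path, 7.4 kcal/mol, is higher than that on the substituted carbon at oxygen path, 5.9 kcal/mol.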